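Start at the reactant end of the path, before any bond has started to change, and take the reaction as drawn: `[CH2:7]=[O+:9][O-:1].C[C:5]1=[CH:8]CCCC1=O>>C[C@@:5]12C(=O)CCC[C@@H:8]1[O:1][O:9][CH2:7]2`. The step drawn here, read from left to right, is a 1,3-dipolar cycloaddition of a carbonyl oxide to an alkene.

On the left stand two separate molecules. The carbonyl oxide is `[CH2:7]=[O+:9][O-:1]`, a chain of three atoms. C7 is a methylene carbon carrying two hydrogens and nothing else, and it is double-bonded to O9. O9 carries the positive charge and is singly bonded to O1, which carries the negative charge.

The alkene partner is `C[C:5]1=[CH:8]CCCC1=O`. It is a cyclohexenone: a six-membered ring of carbons with a ketone in it. Its double bond joins C5 and C8. C5 bears a methyl group and is also bonded directly to the ketone carbon, so the alkene stands right next to the carbonyl group. C8 bears one hydrogen and a ring methylene group.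

Now to what has to change. Both ends of the three-atom chain take part, and each finds its own alkene carbon. C7-C5 forms, joining the methylene carbon to the ring carbon that bears the methyl group. O1-C8 forms, joining the negatively charged oxygen to the ring carbon that bears the hydrogen. C7-O9 drops to a single bond, and C5-C8 drops to a single bond as well. The two oxygens stay joined to each other, and nothing leaves: every atom on the left is found again on the right.

The product is `C[C@@:5]12C(=O)CCC[C@@H:8]1[O:1][O:9][CH2:7]2`, and it has no formal charges. The six-membered ketone ring is still there, and fused onto it is a new five-membered ring holding two neighbouring oxygens. Going round that new ring, one passes C5, C7, O9, O1 and C8, then returns to C5. C5 now carries four carbons: the methyl carbon, the ketone carbon, C7 and C8. C8 carries its hydrogen, the ring methylene group, O1 and C5. The ketone is unchanged as drawn.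

The path of the calculation runs from this pair of partners through the saddle point down to that product, and the transition state has the exo shape.

Counted from the complex of the two partners, the energies are electronic, at B3LYP-D3(BJ)/def2-SVP in the gas phase; how far a bond has come is measured by the share made of its change in Wiberg bond order from end to end of the path. The barrier comes to 1.1 kcal/mol, the reaction energy to -52.1 kcal/mol. At the saddle point C7-C5 measures 2.44 Å (bond order 0.19) and O1-C8 measures 2.38 Å (bond order 0.20). 17%: so far, on the mean, the two forming bonds have come at the saddle point; over 66 steps of the class, computed alike, the median is 21%, and the middle eight tenths run from 17% to 27%: this step lies at the lower edge of that span, within a point of its end. Cut in two at their median reaction energy, -52.5 kcal/mol, these steps part so: the more downhill half has its saddle points at a median of 20%, the other half at 25%: in this class the bonds have come less far at the saddle points of the more downhill steps; this step is of the less downhill half. Its class beside two others computed alike, in the order of their median reaction energies; each gives that median and the median of how far the bonds have come at the saddle points: this step's own class, 66 steps: -52.5 kcal/mol, 21%; 151 steps of the kind a transfer of two hydrogens from an amine borane to a carbonyl group: -16.4 kcal/mol, 38%; 198 steps of the kind a retro-Diels-Alder loss of an alkyne from a 7-oxanorbornadiene to a furan: +11.1 kcal/mol, 60%. A next step of this step's class has 6 points to allow for around the class's median: eight of ten or more of its steps keep within that; less far the more downhill that next step is.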